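What did the forecaster have in hand, and what was missing? It had the drawn structures, the list of bonds that change and the question; it had no number from any calculation. The structures themselves are quickly read. Partner A is `C[O:9][C:5]#N`, which bears C5 and O9, and partner B is `C/[CH:7]=[CH:2]/O`, which bears C2 and C7. In the product `C[O:9][CH:2](O)[CH:7](C)[C:5]#N` the cyano carbon sits on C7 and the methoxy oxygen on C2. Three bonds must therefore change as drawn: C5-C7 forms, O9-C2 forms, and O9-C5 breaks. The four reacting atoms close a ring of four at the transition state.

From there on everything was expectation. The forecaster reasoned that C7 would attack C5, with positive character building on C2 as the new carbon-carbon bond grew. It reasoned that the methoxy oxygen would then slide from one carbon to the other. The forecaster thought a four-membered arrangement would be costly, since the migrating oxygen would have to bridge two carbons while partly detached from both. It expected the polarization of the two molecules to ease that cost, so the barrier should lie above that of a polar addition and below that of an unassisted four-centre shift. For the breaking bond to oxygen the forecaster expected a stretched but still substantial contact, because its loss should trail the carbon-carbon bond. For the new bond to oxygen it expected a long contact, because the oxygen should only have started to attach. With one bond largely made and the oxygen migration partway, the forecaster concluded that the transition state would sit midway along the transformation.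

What has to be known to test this? The geometry of the saddle point comes before anything else. For the breaking bond, the calculation gives an O9-C5 distance of 1.29 Å at the reactant end of the path and then an O9-C5 distance of 1.54 Å at the transition state. On this length: the forecast of 1.75 Å for O9-C5 is 0.21 Å longer than the calculated value. For the new bond to oxygen, the calculation gives an O9-C2 distance of 1.98 Å, against an O9-C2 distance of 1.39 Å at the product end of the path. On this second length: the blind forecast of 2.05 Å for O9-C2 at the transition state is 0.07 Å longer than the calculated value and counts as a hit. The carbon-carbon contact completes the ring, and the calculation puts it at a C5-C7 distance of 1.58 Å.

Lengths alone do not say how far a bond has come, and a sceptic asks for a scale. The scale needs a definition: bond orders are Wiberg bond orders in the IAO basis and charges are IAO charges, at B3LYP-D3(BJ)/def2-SVP. On that scale, C5-C7 stands at 79% of its change in bond order at the transition state. For the bonds to oxygen, O9-C2 stands at 37% of its change in bond order, and O9-C5 stands at 42% of its change in bond order. As for the sequence, along the path O9-C2 lags behind C5-C7, and along the path O9-C5 lags behind C5-C7. Is charge moved between the two molecules at this point? By the calculation, partner B has given up 0.41 e of charge at the transition state. Where, then, does the saddle point stand on the whole path? The calculation finds that on average the three forming and breaking bonds stand at 53% of their change in bond order at the transition state. On the position: the blind forecast that the transition state would be central holds: this is a central transition state.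

What remains is the height, and a height needs a convention: unless something else is named, an energy here is an electronic energy at ωB97M-V/def2-TZVP on geometries from B3LYP-D3(BJ)/def2-SVP in the gas phase, and a barrier is counted from the separated molecules. How is the climb made up? At the level of the geometries, the calculation finds that the 47.8 kcal/mol of electronic energy to distort partner A, the 26.7 kcal/mol of electronic energy to distort partner B and the electronic interaction energy of -42.0 kcal/mol between them add up to the barrier of 32.5 kcal/mol in electronic energy above the separated molecules at B3LYP-D3(BJ)/def2-SVP in the gas phase. With the energy recomputed on those geometries, the calculation gives a 38.0 kcal/mol barrier in electronic energy above the separated molecules at ωB97M-V/def2-TZVP//B3LYP-D3(BJ)/def2-SVP in the gas phase. On the barrier: the blind forecast of 38.0 kcal/mol for the barrier in electronic energy above the separated molecules at ωB97M-V/def2-TZVP//B3LYP-D3(BJ)/def2-SVP in the gas phase is exactly the calculated value and counts as a hit.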